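`COC(=O)C[C:1]#[N+:4][S-:3].C1CC1[CH:7]=[CH2:6]>>COC(=O)C[C:1]1=[N:4][S:3][CH2:6][C@@H:7]1C1CC1`

`COC(=O)C[C:1]#[N+:4][S-:3].C[Se][CH:7]=[CH2:6]>>COC(=O)C[C:1]1=[N:4][S:3][CH2:6][C@H:7]1[Se]C`

Each of the two reactions drawn here, read from left to right, is a 1,3-dipolar cycloaddition of a nitrile sulfide to an alkene.

The single change between the two structures is the group on C7: a cyclopropyl ring in the cyclopropyl member, and a methylseleno group, joined through selenium, in the methylseleno member. The nitrile sulfide is common to both members: a methyl ester whose methylene carbon is bonded to C1, with C1 triply bonded to N4 and N4 bonded to S3, formally positive at N4 and negative at S3. The other partner in each member is an alkene with a terminal methylene end, C6, double-bonded to C7, and C7 carries one hydrogen and the varied group. In both members two bonds form, C1-C7 and S3-C6, and no bond is drawn as breaking. C7-C6 drops to a single bond. C1-N4, triple in the reactant, is drawn double in the product. The varied group stands directly on C7, an atom of the new bond C1-C7. Each product is a five-membered ring containing one sulfur, one nitrogen and three carbons. The ring runs C1, N4, S3, C6, C7, with the ester-bearing methylene on C1 and the varied group on C7, a stereocentre in the product.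

The zero of both barriers is the separated molecules; the numbers compared are electronic energies in the gas phase; the energies at both levels rest on the geometries optimised at B3LYP-D3(BJ)/def2-SVP; no lower barrier is named where the two lie within 1.0 kcal/mol.

The cyclopropyl member comes to a barrier of 14.7 kcal/mol at B3LYP/def2-SVP, the methylseleno member to one of 13.2 kcal/mol; the gap is 1.5 kcal/mol, and the lower barrier is the methylseleno member's.

For the cyclopropyl member the barrier at B3LYP-D3(BJ)/def2-SVP is 4.0 kcal/mol, for the methylseleno member it is 2.0 kcal/mol; the gap is 2.0 kcal/mol, and the lower barrier is the methylseleno member's.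

Set against B3LYP/def2-SVP, B3LYP-D3(BJ)/def2-SVP moves the cyclopropyl member's barrier by -10.7 kcal/mol and the methylseleno member's by -11.2 kcal/mol; with its sign, as the methylseleno member's barrier less the cyclopropyl member's, the gap reads -1.5 kcal/mol and then -2.0 kcal/mol: a move of 0.5 kcal/mol.

With 522 pairs of 364 reactions of this class counted, a gap moves by 0.6 kcal/mol in the median where a barrier moves by 9.3 kcal/mol (sizes alone), and by 1.8 kcal/mol or less in eight pairs of ten; among the 317 pairs with a called gap at B3LYP/def2-SVP the order is the same at B3LYP-D3(BJ)/def2-SVP for 227, the other way round for 8 and too close to call for 82; the count takes in this pair too.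

Where a further pair of the class comes in, the gap at B3LYP-D3(BJ)/def2-SVP is estimated as the gap at B3LYP/def2-SVP, plus or minus 1.8 kcal/mol in eight cases of ten; a single barrier is another matter: its median move, 9.3 kcal/mol, is at least twice the gap's, 0.6 kcal/mol; how true either level is lies outside these numbers.

Here the gap moves by 0.5 kcal/mol, which is within the allowance of 1.8 kcal/mol; the order of the two holds, with the methylseleno member the lower at B3LYP/def2-SVP as at B3LYP-D3(BJ)/def2-SVP.

How often such an estimate holds was counted on some computed cases of the class; for further cases it may hold less often.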